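Notes to self on this rearrangement, `O=[C:1]1N[N:8]1[C@H:9]1O[CH2:4]1>>O=[C:1]1N[N:8]=[CH:9]O[CH2:4]1`. The forecaster thought of it at once as two small rings opening while one six-membered ring closes. The forecaster pictured C4 shifting from C9 to C1, rather like an alkyl shift over three atoms.

What I can read off the drawings myself. The reactant `O=[C:1]1N[N:8]1[C@@H:9]1[CH2:4]O1` has a three-membered ring made of the carbonyl carbon C1, an NH nitrogen and N8. N8 carries C9, and C9 sits in an oxirane with C4 and the ring oxygen. In the product `O=[C:1]1[CH2:4]O[CH:9]=[N:8]N1` both three-membered rings are gone. C4-C9 breaks, C1-N8 breaks, C4-C1 forms, and C9-N8 rises to a double bond. The oxygen stays bonded to both C4 and C9, so it ends up as a ring member of the six-membered ring. The four reacting atoms C1, N8, C9 and C4 make a four-membered ring at the transition state.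

Now the reasoning behind the guesses. The forecaster reasoned that the carbonyl group should make C1 ready to accept the migrating C4. It reasoned that the lone pair on N8 could push toward C9 as C4 leaves, so that the oxirane opening would be helped. The forecaster thought the product should lie well below the reactant, since two small rings are given up and a conjugated ring is built. From that the forecaster concluded that the transition state would come early, that C4-C9 would be stretched only a little there, and that C4-C1 would still be long. On the barrier the forecaster argued that breaking two sigma bonds in one alkyl shift should be geometrically demanding, so it expected a height that stays considerable in spite of the energy released.

Next, the calculated geometry. The saddle point shows 1.73 Å for C4-C9 and 2.13 Å for C1-N8 and 2.38 Å for C4-C1 at the transition state.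

Before reading bond orders I need the definitions: the charges are IAO charges and the bond orders are of Wiberg's kind, in the IAO basis, at B3LYP-D3(BJ)/def2-SVP on the data set's geometries. For the two breaking bonds the calculation gives a bond order of 0.59 for C4-C9 at the transition state and a bond order of 0.22 for C1-N8. For the other two it gives a bond order of 0.26 for C4-C1 and a bond order of 1.39 for C9-N8. On how far each has come: C4-C9 has made 40% of its change in bond order, and C1-N8 has made 80% of its change in bond order. For the new bond, C4-C1 has made 27% of its change in bond order. Comparing within the one picture: at the transition state, C4-C9 is less advanced than C1-N8, and at the transition state, C1-N8 is further along than C4-C1. As an overall figure, on average the three forming and breaking bonds stand at 49% of their change in bond order at the transition state.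

The charges on the four reacting atoms are worth noting too. The calculation puts -0.20 e on C4 and 0.46 e on C1. It also puts -0.33 e on N8 and 0.20 e on C9.

Then the energies, with the convention set down beforehand: barriers are counted from the reactant as the data set optimised it on its own; unless something else is named they are given in electronic energy, in the gas phase, at B3LYP-D3/TZVP. The saddle point and the energies, at B3LYP-D3/TZVP, come from the RGD1 data set, which assigned the saddle point to this reaction with a trained classifier and reports no path followed from it at a DFT level; ours, on the data set's geometries, are the bond orders and charges, at B3LYP-D3(BJ)/def2-SVP. The data set lists this step in the opposite direction: the side told here as the reactant is the one that it lists as the product, and the barrier told here is counted from the data set's own energies of the saddle point and of that side. The calculation gives a 46.6 kcal/mol barrier in electronic energy at B3LYP-D3/TZVP in the gas phase (above the reactant as the data set optimised it on its own). Between the two sides it gives a reaction energy of -62.2 kcal/mol in electronic energy at B3LYP-D3/TZVP in the gas phase (between the molecules of the two sides, each as the data set optimised it on its own). For the way back it gives a reverse barrier in electronic energy at B3LYP-D3/TZVP in the gas phase (above the product as the data set optimised it on its own) that comes to 108.8 kcal/mol.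

Finally the item-by-item check. On the barrier: the blind forecast of 37.0 kcal/mol for the barrier in electronic energy at B3LYP-D3/TZVP in the gas phase (above the reactant as the data set optimised it on its own) lies 9.6 kcal/mol under the calculated value. On the position of the transition state: the blind forecast that the transition state would be early does not hold: the transition state is central. On the oxirane carbon-carbon bond: the blind forecast of 1.95 Å for C4-C9 at the transition state is 0.22 Å longer than the calculated value. On the new carbon-carbon bond: the forecast of 2.25 Å for C4-C1 is 0.13 Å shorter than the calculated value and counts as a hit.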